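The bonds to be made and broken are read off the drawn reaction, `COC(=O)[N-:8]/[N+:6](C)=[N:9]/C.CC(=O)O[CH:5]=[CH2:2]>>COC(=O)[N:8]1[N:6](C)[N:9](C)[C@H:5](OC(C)=O)[CH2:2]1`. As drawn, from left to right, this step is a 1,3-dipolar cycloaddition of an azimine to an alkene. Two bonds form: N9-C5 and N8-C2. No pair of atoms bonded on the left side stands unbonded on the right side. N9-N6, drawn double in the azimine, drops to a single bond, and C5-C2, drawn double in the alkene, drops to a single bond. The azimine is an open chain of three nitrogen atoms. N8, at one end of the chain, carries the formal negative charge and bears a methoxycarbonyl group. N6, the middle atom, carries the formal positive charge and bears a methyl group. N9, at the other end, bears a methyl group. The alkene is vinyl acetate: C5 bears one hydrogen and an acetoxy group, attached through its oxygen, and C2 is a methylene end. The product side holds one molecule, a saturated ring of five atoms that runs N8, N6, N9, C5, C2 and closes back to N8. This ring has three adjacent nitrogen atoms and two adjacent carbon atoms, and the molecule carries no formal charges. The carbon bearing the acetoxy group is bonded to the nitrogen bearing a methyl group at the end of the nitrogen chain, and the methylene carbon is bonded to the nitrogen bearing the methoxycarbonyl group. C5 has four different substituents in the product: hydrogen, the acetoxy group, N9 and C2. The drawing gives this stereocentre one configuration. A reaction energy is the difference between the separate, relaxed molecules of the two sides; the energies are electronic, in the gas phase; one set of geometries, optimised at B3LYP-D3(BJ)/def2-SVP, serves both levels. From B3LYP-D3(BJ)/def2-SVP to B3LYP-D3(BJ)/def2-TZVP this step's reaction energy goes from -47.7 kcal/mol to -37.9 kcal/mol; the shift is +9.8 kcal/mol. In this class, with 232 steps counted, the shift has its median at +10.0 kcal/mol; +8.5 kcal/mol to +11.5 kcal/mol holds eight of ten; this step, one of those counted, lies inside that span. Given a further step of the class, add 10.0 kcal/mol to the value at B3LYP-D3(BJ)/def2-SVP, and the result estimates that step's reaction energy at B3LYP-D3(BJ)/def2-TZVP, give or take 1.5 kcal/mol, that span's farthest reach from its median; the margin is on the shift between the two levels alone, not on how accurate either level is. Worked on this step, -47.7 kcal/mol plus 10.0 kcal/mol makes -37.7 kcal/mol; the value computed at B3LYP-D3(BJ)/def2-TZVP is -37.9 kcal/mol; the difference, 0.2 kcal/mol, is inside the margin. With the geometries unchanged, a better level, ωB97M-V/def2-TZVP, gives this step a reaction energy of -49.4 kcal/mol.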